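The question is how high the barrier of this step lies, and how far that number differs from level to level.

The reactant `O=C[C:3]1=[C:8](c2ccccc2)[CH2:4][S:7](=O)(=O)[CH2:5]1` is a five-membered ring. S7 carries two oxygen atoms and stands between the methylene carbons C4 and C5. C4 is joined to C8, which bears the phenyl group; C5 is joined to C3, which bears the formyl group. C3 and C8 share the double bond of the ring. The step as drawn is `O=C[C:3]1=[C:8](c2ccccc2)[CH2:4][S:7](=O)(=O)[CH2:5]1>>O=C[C:3]([C:8](c1ccccc1)=[CH2:4])=[CH2:5].O=[S:7]=O`. C4-S7 and C5-S7 break, and sulfur leaves with its two oxygen atoms. C4-C8 and C3-C5 rise to double bonds, and C8-C3 drops to a single bond. The step drawn here, read from left to right, is a cheletropic loss of sulfur dioxide from a 3-sulfolene to a diene.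

The saddle point and the minima on both sides were optimised at B3LYP-D3(BJ)/def2-SVP in gas phase. Every other level here is a single point on those geometries. How high is the barrier at the level of the geometry? What do the other levels give for this same saddle point?

For what comes now, energies are given in electronic energy at B3LYP-D3(BJ)/def2-SVP in the gas phase, unless something else is named, and a barrier is counted from the reactant at its lowest located minimum. The geometry's own level shows a barrier in electronic energy above the reactant at its lowest located minimum at B3LYP-D3(BJ)/def2-SVP in the gas phase that comes to 21.3 kcal/mol. The first single point, with the basis set unchanged, shows a barrier in electronic energy above the reactant at its lowest located minimum at B3LYP/def2-SVP//B3LYP-D3(BJ)/def2-SVP in the gas phase that comes to 21.9 kcal/mol. A second functional on that basis set gives a barrier in electronic energy above the reactant at its lowest located minimum at ωB97X-D/def2-SVP//B3LYP-D3(BJ)/def2-SVP in the gas phase that comes to 30.1 kcal/mol. The same functional on a different basis set gives a barrier in electronic energy above the reactant at its lowest located minimum at ωB97X-D/6-311+G(d,p)//B3LYP-D3(BJ)/def2-SVP in the gas phase that comes to 31.7 kcal/mol. On a third basis set it gives a barrier in electronic energy above the reactant at its lowest located minimum at ωB97X-D/def2-TZVP//B3LYP-D3(BJ)/def2-SVP in the gas phase that comes to 36.5 kcal/mol. A last functional, on that third basis set, gives a barrier in electronic energy above the reactant at its lowest located minimum at ωB97M-V/def2-TZVP//B3LYP-D3(BJ)/def2-SVP in the gas phase that comes to 35.4 kcal/mol.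

Now the reaction energies, in the same order of levels. The geometry's own level has a 10.9 kcal/mol reaction energy in electronic energy between the separate, relaxed molecules of the two sides at B3LYP-D3(BJ)/def2-SVP in the gas phase. The first single point has a 4.3 kcal/mol reaction energy in electronic energy between the separate, relaxed molecules of the two sides at B3LYP/def2-SVP//B3LYP-D3(BJ)/def2-SVP in the gas phase. With the second functional the calculation has a 14.9 kcal/mol reaction energy in electronic energy between the separate, relaxed molecules of the two sides at ωB97X-D/def2-SVP//B3LYP-D3(BJ)/def2-SVP in the gas phase. Its next basis set brings a 15.6 kcal/mol reaction energy in electronic energy between the separate, relaxed molecules of the two sides at ωB97X-D/6-311+G(d,p)//B3LYP-D3(BJ)/def2-SVP in the gas phase. Its third brings a 20.8 kcal/mol reaction energy in electronic energy between the separate, relaxed molecules of the two sides at ωB97X-D/def2-TZVP//B3LYP-D3(BJ)/def2-SVP in the gas phase. The last functional brings a 19.8 kcal/mol reaction energy in electronic energy between the separate, relaxed molecules of the two sides at ωB97M-V/def2-TZVP//B3LYP-D3(BJ)/def2-SVP in the gas phase.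

How far does each barrier lie from that of the geometry's own level? For the first single point, in electronic energy in the gas phase, the change from B3LYP-D3(BJ)/def2-SVP to B3LYP/def2-SVP//B3LYP-D3(BJ)/def2-SVP moves the barrier, counted from the reactant at its lowest located minimum, by 0.6 kcal/mol, which counts as about the same. Turning to the second functional, in electronic energy in the gas phase, the change from B3LYP-D3(BJ)/def2-SVP to ωB97X-D/def2-SVP//B3LYP-D3(BJ)/def2-SVP raises the barrier, counted from the reactant at its lowest located minimum, by 8.8 kcal/mol. On its next basis set, in electronic energy in the gas phase, the change from B3LYP-D3(BJ)/def2-SVP to ωB97X-D/6-311+G(d,p)//B3LYP-D3(BJ)/def2-SVP raises the barrier, counted from the reactant at its lowest located minimum, by 10.4 kcal/mol. On its third, in electronic energy in the gas phase, the change from B3LYP-D3(BJ)/def2-SVP to ωB97X-D/def2-TZVP//B3LYP-D3(BJ)/def2-SVP raises the barrier, counted from the reactant at its lowest located minimum, by 15.2 kcal/mol. Finally, in electronic energy in the gas phase, the change from B3LYP-D3(BJ)/def2-SVP to ωB97M-V/def2-TZVP//B3LYP-D3(BJ)/def2-SVP raises the barrier, counted from the reactant at its lowest located minimum, by 14.1 kcal/mol.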